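How much of the two new ring bonds is actually there at the top of the climb? Start with the drawing: `[CH:9]#[N+:6][NH-:5].CC(C)OC[C:2]#[CH:1]>>CC(C)OC[c:2]1[cH:9][n:6][nH:5][cH:1]1`.

As drawn, from left to right, this step is a 1,3-dipolar cycloaddition of a nitrile imine to an alkyne. Partner A is `[CH:9]#[N+:6][NH-:5]`, which bears N5, N6 and C9, and partner B is `[CH:1]#[C:2]COC(C)C`, which bears C1 and C2.

Reading the drawing the way I read any scheme, two bonds have to form, C9-C2 and N5-C1. Each end of the three-atom chain of partner A, C9 and N5, picks up one end of the triple bond of partner B. The product is a ring of five atoms: N5, N6, C9, C2 and C1. Nothing breaks outright in the drawing, and N6-N5, C9-N6 and C2-C1 all stay in the ring. C9, N5 and C1 each carry one hydrogen. C2 carries the side chain, a methylene group tied through oxygen to an isopropyl group. The two ends of the alkyne carry different groups, and the two ends of partner A are different atoms. Does one new bond get further than the other at the saddle point? Where between the two ends of the path does that point lie? Which partner hands over electrons, and what does bending each one cost?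

The optimised structure has lengths of 2.30 Å for C9-C2 and 2.43 Å for N5-C1 at the transition state. In the product those contacts have become real bonds, with a C9-C2 distance of 1.42 Å at the product end of the path and an N5-C1 distance of 1.36 Å. Charges are IAO charges and bond orders are Wiberg bond orders in the IAO basis, at B3LYP-D3(BJ)/def2-SVP. The bond order of C9-C2 at the transition state, 0.23, and that of N5-C1, 0.20, are about the same, and on average the two forming bonds stand at 16% of their change in bond order at the transition state. C9-C2 and N5-C1 are about equally far along at the transition state. The transition state is early, and along the path the bonds change in one stage. For the bonds already in place, the same structure has C2-C1 with a bond order of 2.63 at the transition state, C9-N6 with a bond order of 2.14 and N6-N5 with a bond order of 1.49.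

Electrons are the next thing to check. Partner A has given up 0.04 e of charge at the transition state, and partner B has taken up 0.04 e of charge at the transition state.

Now the price of getting there. Unless the sentence names something else, read every energy as electronic energy at ωB97M-V/def2-TZVP on geometries from B3LYP-D3(BJ)/def2-SVP in the gas phase and every barrier as measured from the complex of the two partners. For this step the calculation gives a barrier of 12.2 kcal/mol above the complex of the two partners, in electronic energy at ωB97M-V/def2-TZVP//B3LYP-D3(BJ)/def2-SVP in the gas phase. What does it cost to bend each partner into shape? The electronic distortion energy of partner A at B3LYP-D3(BJ)/def2-SVP in the gas phase, 10.5 kcal/mol, is larger than that of partner B, 5.5 kcal/mol. Set against that cost stands an electronic interaction energy of -12.1 kcal/mol between the two distorted partners at the transition state at B3LYP-D3(BJ)/def2-SVP in the gas phase. And where does the step end? The path closes with a -106.2 kcal/mol reaction energy between the minima at the two ends of the path, in electronic energy at ωB97M-V/def2-TZVP//B3LYP-D3(BJ)/def2-SVP in the gas phase.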